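`CC[CH:6]=[N+:4]=[N-:2].CCO[C:9]#[CH:5]`

Five atoms make up the ring in which the bonds change: C6, N4 and N2 from `CCC=[N+]=[N-]`, and C5 and C9 from `C#COCC`. The reaction as drawn is `CC[CH:6]=[N+:4]=[N-:2].CCO[C:9]#[CH:5]>>CCO[C:9]1=[CH:5][N:2]=[N:4][C@H:6]1CC`. As drawn, from left to right, this step is a 1,3-dipolar cycloaddition of a diazo compound to an alkyne. In the drawn structures, C6 carries the ethyl group and C9 carries the ethoxy group. Two bonds form, C6-C9 and N2-C5, and the five atoms close into the ring of `CCO[C:9]1=[CH:5][N:2]=[N:4][C@H:6]1CC`. C6-N4 drops to a single bond. C9-C5 is drawn triple on the left and double on the right.

How high is the barrier of this one saddle point? What value does it take in each kind of energy, and what value at each level of theory and in each medium? A starting convention is needed before any value can be quoted: the level is ωB97M-V/def2-TZVP//B3LYP-D3(BJ)/def2-SVP in the gas phase, the energies are given in electronic energy and a barrier is counted from the separated molecules, unless something else is named. On that footing, the calculation gives a barrier of 12.3 kcal/mol above the separated molecules, in electronic energy at ωB97M-V/def2-TZVP//B3LYP-D3(BJ)/def2-SVP in the gas phase.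

The kinds of energy can now be taken one at a time, starting from this bare electronic value. Zero-point energy comes in with a barrier of 13.2 kcal/mol above the separated molecules, in electronic energy with zero-point energy at ωB97M-V/def2-TZVP//B3LYP-D3(BJ)/def2-SVP in the gas phase. Enthalpy is the next kind, with a barrier of 12.7 kcal/mol above the separated molecules, in enthalpy at ωB97M-V/def2-TZVP//B3LYP-D3(BJ)/def2-SVP in the gas phase.

The free energy of activation is the difference in Gibbs free energy between the saddle point and the separated reactants, each taken in a chosen standard state. The harmonic treatment of the vibrations yields a barrier of 25.8 kcal/mol above the separated molecules, in free energy (harmonic, 1 atm) at ωB97M-V/def2-TZVP//B3LYP-D3(BJ)/def2-SVP in the gas phase. The treatment of the low modes is the next choice, and it yields a barrier of 26.2 kcal/mol above the separated molecules, in free energy (low modes after Grimme, 1 atm) at ωB97M-V/def2-TZVP//B3LYP-D3(BJ)/def2-SVP in the gas phase. The choice of standard state remains, and the harmonic treatment then stands at a barrier of 23.9 kcal/mol above the separated molecules, in free energy (harmonic, 1 M) at ωB97M-V/def2-TZVP//B3LYP-D3(BJ)/def2-SVP in the gas phase. With both choices made, the step has a barrier of 24.3 kcal/mol above the separated molecules, in free energy (low modes after Grimme, 1 M) at ωB97M-V/def2-TZVP//B3LYP-D3(BJ)/def2-SVP in the gas phase.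

The geometries can also stay fixed while the method for the energy is exchanged. What does each method give for the same saddle point? In this comparison, the barrier in electronic energy above the separated molecules in the gas phase, always with the saddle point and the minima on both sides as optimised at B3LYP-D3(BJ)/def2-SVP, comes to 9.3 kcal/mol at B3LYP-D3(BJ)/def2-SVP, 11.8 kcal/mol at B3LYP-D3(BJ)/def2-TZVP, 12.1 kcal/mol at ωB97X-D/def2-SVP and 12.3 kcal/mol at ωB97M-V/def2-TZVP. Set against the level of the geometries, going from B3LYP-D3(BJ)/def2-SVP to B3LYP-D3(BJ)/def2-TZVP//B3LYP-D3(BJ)/def2-SVP, in electronic energy in the gas phase, raises the barrier, counted from the separated molecules, by 2.5 kcal/mol. The second comparison of this sort runs as follows in the same terms: going from B3LYP-D3(BJ)/def2-SVP to ωB97X-D/def2-SVP//B3LYP-D3(BJ)/def2-SVP, in electronic energy in the gas phase, raises the barrier, counted from the separated molecules, by 2.8 kcal/mol.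

What do continuum models of a solvent do to the barrier? For the first solvent, going from the gas phase to a conductor-like polarizable continuum model of toluene at B3LYP-D3(BJ)/def2-SVP, in electronic energy, raises the barrier, counted from the separated molecules, by 1.1 kcal/mol, and going from the gas phase to the SMD (solvation model based on density) continuum model of toluene at B3LYP-D3(BJ)/def2-SVP, in electronic energy, moves the barrier, counted from the separated molecules, by 0.6 kcal/mol: the two values count as about the same. For the second solvent, going from the gas phase to a conductor-like polarizable continuum model of acetonitrile at B3LYP-D3(BJ)/def2-SVP, in electronic energy, raises the barrier, counted from the separated molecules, by 1.9 kcal/mol, and going from the gas phase to the SMD (solvation model based on density) continuum model of acetonitrile at B3LYP-D3(BJ)/def2-SVP, in electronic energy, raises the barrier, counted from the separated molecules, by 1.2 kcal/mol.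

Where does the step lead? The path shows a reaction energy of -61.2 kcal/mol between the minima at the two ends of the path, in electronic energy at B3LYP-D3(BJ)/def2-SVP in the gas phase. The ring closure comes with a reaction energy of -64.7 kcal/mol between the minima at the two ends of the path, in electronic energy at ωB97M-V/def2-TZVP//B3LYP-D3(BJ)/def2-SVP in the gas phase.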